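Before any figure, the drawing: `[nH]1nnc(C(Nc2[c:6]([O-:9])c(OC=O)cc(c2)C)=O)n1.[CH3:5][Br:4]>>c1(cc([c:6]([O:9][CH3:5])c(c1)NC(=O)c1nn[nH]n1)OC=O)C.[Br-:4]`. C6 carries O9, and O9 bears the negative formal charge. The two ring carbons on either side of C6 are both substituted: one bears the amide nitrogen, the other the oxygen of the formyloxy group. In the other reactant, C5 is a methyl carbon bonded to Br4. As drawn, O9-C5 forms and C5-Br4 breaks. The change drawn is a halide displacement at carbon by an aryloxide.

What has to be known before a barrier for this step can be trusted? Which kind of energy is meant? From which zero is it counted? Does the figure stay put when either of these is changed?

Let one convention stand for now: counting starts at the separate molecules, with gas-phase electronic energy, except where stated. Both energies and geometries rest on the neural network potential OrbMol v2. Under that convention the calculation gives the step a 3.0 kcal/mol barrier in electronic energy above the separate molecules. The path was traced from a single starting conformer.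

Electronic energy leaves the vibrations out, so what happens when they enter? One treatment has to be named here, that of low modes after Grimme: each vibration's entropy lies between that of a harmonic oscillator and that of a free rotor, the softer vibrations nearer the rotor, while zero-point energy and enthalpy stay harmonic. With that treatment the step carries a 16.1 kcal/mol barrier in free energy (low modes treated after Grimme, 1 atm and 298 K) above the separated molecules. In free energy, the barrier counted from the separated molecules stands 13.1 kcal/mol higher than in electronic energy.

And the zero, does it matter as well? Two partners can be counted in more than one way. In electronic energy the step also carries a 15.0 kcal/mol barrier in electronic energy above the two partners' complex. The electronic barrier is 12.0 kcal/mol higher from the complex of the two partners than from the separate molecules. The remaining figure to ask for is the free-energy one, and it comes out as a 17.0 kcal/mol barrier in free energy above the complex of the two partners. The potential stands in for ωB97M-V in def2-TZVPD.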